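Let us start with what stands on the board. In `O[CH:8]=[O:1]` the carbon C8 carries a hydroxyl group and a hydrogen and is double-bonded to the oxygen O1. In `C/[CH:4]=[CH:2]\N` the two alkene carbons are C2 and C4. C2 bears the amino group and C4 bears the methyl group. The product is `C[CH:4]1[O:1][CH:8](O)[CH:2]1N`, a ring of four atoms with one oxygen in it.

Which bonds have to change to get there? C2-C8 forms, joining the amino-bearing carbon to the carbon of the acid. C4-O1 forms, joining the methyl-bearing carbon to the oxygen. C2-C4 drops to a single bond, and C8-O1 drops to a single bond as well. At the saddle point the reacting atoms O1, C8, C2 and C4 form a ring of four atoms.

Now we need an energy, and before that a convention: barriers are counted from the separated molecules; unless something else is named they are given in electronic energy, in the gas phase, at B3LYP-D3(BJ)/def2-SVP. The saddle point and the minima on both sides come from that optimisation, and every other level is a single point on those structures. How high is the barrier there? The calculation gives a 56.7 kcal/mol barrier in electronic energy above the separated molecules at B3LYP-D3(BJ)/def2-SVP in the gas phase.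

What does the barrier come to when we keep the basis set and leave off the dispersion term? We get a 61.5 kcal/mol barrier in electronic energy above the separated molecules at B3LYP/def2-SVP//B3LYP-D3(BJ)/def2-SVP in the gas phase. Set against the geometry's own level, in electronic energy in the gas phase, the change from B3LYP-D3(BJ)/def2-SVP to B3LYP/def2-SVP//B3LYP-D3(BJ)/def2-SVP raises the barrier, counted from the separated molecules, by 4.8 kcal/mol.

And what comes from the remaining level on our board? There we find a 58.5 kcal/mol barrier in electronic energy above the separated molecules at M06-2X/def2-TZVP//B3LYP-D3(BJ)/def2-SVP in the gas phase. For the comparison with our starting value, in electronic energy in the gas phase, the change from B3LYP-D3(BJ)/def2-SVP to M06-2X/def2-TZVP//B3LYP-D3(BJ)/def2-SVP raises the barrier, counted from the separated molecules, by 1.8 kcal/mol.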